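How much does the barrier of this step differ from one level of theory to another?

Look at the bonds in `C[C:7](=[CH2:4])[N-:3][N+:5]#[C:1]C1CCCC1>>C[C:7]1=[N:3][N:5]=[C:1](C2CCCC2)[CH2:4]1`: C1-C4 has to form, and no bond has to break. C1 carries the cyclopentyl ring, and C4 is the methylene end of the isopropenyl group on N3. N3-C7 rises to a double bond, and C7-C4 drops to a single bond. C1-N5 is drawn triple in the reactant and double in the product. N3 carries a formal minus charge and N5 a formal plus charge, while the product has no formal charges. Its five-membered ring holds C1, C4, C7, N3 and N5.

As drawn, from left to right, this step is a 1,5-electrocyclisation of an N-vinyl nitrile imine.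

The saddle point and the minima on both sides were optimised at B3LYP-D3(BJ)/def2-SVP, and every other level here is a single point on those structures. How high is the barrier at the geometry's own level? What do the other levels give on the same structures?

What follows is electronic energy at B3LYP-D3(BJ)/def2-SVP in the gas phase, with each barrier counted from the minimum at the reactant end of the path, wherever nothing else is named. For the geometry's own level, the calculation gives a 17.9 kcal/mol barrier in electronic energy above the minimum at the reactant end of the path at B3LYP-D3(BJ)/def2-SVP in the gas phase. Start with the level whose name differs from that one in the basis set alone, which has a 16.9 kcal/mol barrier in electronic energy above the minimum at the reactant end of the path at B3LYP-D3(BJ)/def2-TZVP//B3LYP-D3(BJ)/def2-SVP in the gas phase. Next in line stands a 16.7 kcal/mol barrier in electronic energy above the minimum at the reactant end of the path at B3LYP/6-31G(d)//B3LYP-D3(BJ)/def2-SVP in the gas phase. The same basis set under another functional carries a 17.5 kcal/mol barrier in electronic energy above the minimum at the reactant end of the path at M06-2X/6-31G(d)//B3LYP-D3(BJ)/def2-SVP in the gas phase. Back on the basis set of the geometry's own level, one further functional brings an 18.0 kcal/mol barrier in electronic energy above the minimum at the reactant end of the path at ωB97X-D/def2-SVP//B3LYP-D3(BJ)/def2-SVP in the gas phase.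

Now the reaction energies, in the same order of levels. The step starts from a reaction energy of -39.0 kcal/mol in electronic energy between the minima at the two ends of the path at B3LYP-D3(BJ)/def2-SVP in the gas phase. The change of basis set alone brings a reaction energy of -38.9 kcal/mol in electronic energy between the minima at the two ends of the path at B3LYP-D3(BJ)/def2-TZVP//B3LYP-D3(BJ)/def2-SVP in the gas phase. Then comes a reaction energy of -42.4 kcal/mol in electronic energy between the minima at the two ends of the path at B3LYP/6-31G(d)//B3LYP-D3(BJ)/def2-SVP in the gas phase. Next stands a reaction energy of -47.9 kcal/mol in electronic energy between the minima at the two ends of the path at M06-2X/6-31G(d)//B3LYP-D3(BJ)/def2-SVP in the gas phase. The list closes with a reaction energy of -46.6 kcal/mol in electronic energy between the minima at the two ends of the path at ωB97X-D/def2-SVP//B3LYP-D3(BJ)/def2-SVP in the gas phase.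

What do the barrier shifts against the geometry's own level come to? In electronic energy in the gas phase, the change from B3LYP-D3(BJ)/def2-SVP to B3LYP/6-31G(d)//B3LYP-D3(BJ)/def2-SVP lowers the barrier, counted from the minimum at the reactant end of the path, by 1.2 kcal/mol. With the next functional, in electronic energy in the gas phase, the change from B3LYP-D3(BJ)/def2-SVP to M06-2X/6-31G(d)//B3LYP-D3(BJ)/def2-SVP moves the barrier, counted from the minimum at the reactant end of the path, by 0.4 kcal/mol: the two values count as about the same. For the remaining level, in electronic energy in the gas phase, the change from B3LYP-D3(BJ)/def2-SVP to ωB97X-D/def2-SVP//B3LYP-D3(BJ)/def2-SVP moves the barrier, counted from the minimum at the reactant end of the path, by 0.1 kcal/mol: the two values count as about the same. Outside that comparison, ωB97M-V/def2-TZVP, which benchmarks usually find more accurate, gives this step a reaction energy of -49.5 kcal/mol on the same geometries.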